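`C[C:3]#[N+:7][N-:8][C:10](c1cc(F)cc(F)c1)=[C:9](C)[CH3:1]`

Look at the groups around the reacting atoms. C3 carries a methyl group and is drawn with a triple bond to N7, which bears a formal positive charge. N8, next to it, bears a formal negative charge and is joined to C10. C10 carries a phenyl ring with two fluorine atoms and is double-bonded to C9. C9 carries two methyl groups, and one of these, C1, holds the hydrogen named H1.

The reaction as drawn is `C[C:3]#[N+:7][N-:8][C:10](c1cc(F)cc(F)c1)=[C:9](C)[CH3:1]>>C/[CH:3]=[N:7]/[N:8]=[C:10](/c1cc(F)cc(F)c1)[C:9](C)=[CH2:1]`.

The H1-C1 bond breaks and the H1-C3 bond forms, and C3 keeps its methyl group. C1-C9 rises to a double bond, C10-N8 rises to a double bond, C3-N7 drops from a triple to a double bond, and C9-C10 drops to a single bond.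

The step drawn here, read from left to right, is a [1,6] shift of hydrogen from a methyl group, cis to the dipole on the far carbon of the vinyl group, to the nitrile carbon of an N-vinyl nitrile imine, giving an azine. This shift is one of two rival steps of this nitrile imine, and this calculation does not show it to beat the other, ring closure to a 4H-pyrazole.

How high is the saddle point of this hydrogen move? Does that height change from one kind of energy to the next? From which point is it counted? And where does the step lead?

For the numbers, the level is ωB97M-V/def2-TZVP//B3LYP-D3(BJ)/def2-SVP in the gas phase, the energies are given in electronic energy and a barrier is counted from the reactant at its lowest located minimum, unless something else is named. The saddle point stands at a barrier of 24.7 kcal/mol at ωB97M-V/def2-TZVP//B3LYP-D3(BJ)/def2-SVP in the gas phase, in electronic energy, above the reactant at its lowest located minimum.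

Now for the other kinds of energy, one at a time. Zero-point energy is the vibrational energy that a molecule keeps even at absolute zero. Including it gives a barrier of 22.3 kcal/mol at ωB97M-V/def2-TZVP//B3LYP-D3(BJ)/def2-SVP in the gas phase, in electronic energy with zero-point energy, above the reactant at its lowest located minimum. Enthalpy is the next kind, and there the saddle point stands at a barrier of 21.2 kcal/mol at ωB97M-V/def2-TZVP//B3LYP-D3(BJ)/def2-SVP in the gas phase, in enthalpy, above the reactant at its lowest located minimum. Going from electronic energy to enthalpy at B3LYP-D3(BJ)/def2-SVP in the gas phase lowers the barrier, counted from the reactant at its lowest located minimum, by 3.5 kcal/mol. Free energy comes next, with a barrier of 24.7 kcal/mol at ωB97M-V/def2-TZVP//B3LYP-D3(BJ)/def2-SVP in the gas phase, in free energy (harmonic, 1 atm), above the reactant at its lowest located minimum. Going from electronic energy to free energy (harmonic, 1 atm) at B3LYP-D3(BJ)/def2-SVP in the gas phase moves the barrier, counted from the reactant at its lowest located minimum, by 0.0 kcal/mol: the two values count as about the same. Treating the low modes after Grimme brings a barrier of 23.7 kcal/mol at ωB97M-V/def2-TZVP//B3LYP-D3(BJ)/def2-SVP in the gas phase, in free energy (low modes after Grimme, 1 atm), above the reactant at its lowest located minimum. The standard state is the last item on this list. The harmonic treatment gives a barrier of 24.7 kcal/mol at ωB97M-V/def2-TZVP//B3LYP-D3(BJ)/def2-SVP in the gas phase, in free energy (harmonic, 1 M), above the reactant at its lowest located minimum, and the Grimme treatment gives a barrier of 23.7 kcal/mol at ωB97M-V/def2-TZVP//B3LYP-D3(BJ)/def2-SVP in the gas phase, in free energy (low modes after Grimme, 1 M), above the reactant at its lowest located minimum.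

From where is the barrier counted? The path has a starting point of its own, and from there the calculation finds a barrier of 21.6 kcal/mol at ωB97M-V/def2-TZVP//B3LYP-D3(BJ)/def2-SVP in the gas phase, in electronic energy, above the minimum at the reactant end of the path.

Where does the step lead? The step has a reaction energy of -30.2 kcal/mol at ωB97M-V/def2-TZVP//B3LYP-D3(BJ)/def2-SVP in the gas phase, in electronic energy, between the minima at the two ends of the path. It shows a reaction energy of -25.2 kcal/mol at B3LYP-D3(BJ)/def2-SVP in the gas phase, in electronic energy, between the minima at the two ends of the path.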